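In `C/[CH:7]=[N:6]\N.C=[C:8](C)[NH2:9]>>C=[C:8](C)[N:6](N)[CH:7](C)[NH2:9]`, N9-C7 forms, C8-N6 forms, C8-N9 breaks and C7-N6 drops to a single bond. A class here gathers steps in which the same bonds change; in this step two carbon-nitrogen bonds form, a carbon-nitrogen bond breaks and a carbon-nitrogen double bond becomes a single bond; its fellow members are steps that start from two molecules, from a public data set, recomputed here. Membership goes by the changing bonds and by which of them share an atom, not by what else the molecules bear; the largest member has 10 non-hydrogen atoms. One molecule, `C/[CH:7]=[N:6]\N`, is a hydrazone: C7 carries a methyl group and one hydrogen and is doubly bonded to N6, and N6 carries an amino group, drawn on the same side of that double bond as the methyl group. The other molecule, `C=[C:8](C)[NH2:9]`, is an enamine: C8 carries a methyl group, a terminal methylene group joined to it by a double bond, and the amino nitrogen N9 with its two hydrogens. The reacting atoms are C7 and N6 of the hydrazone and C8 and N9 of the enamine, and at the saddle point these atoms form a ring of four atoms. In the product, `C=[C:8](C)[N:6](N)[CH:7](C)[NH2:9]`, N6 has three single bonds, to its amino group, to C7 and to C8; C7 now carries N9 as an amino group, and C8 carries N6 in the place of N9. One level throughout, B3LYP-D3(BJ)/def2-SVP, gas phase, geometries and harmonic frequencies included; in this class two molecules meet at the saddle point; each barrier is taken from the separated molecules. Zero-point energy is what a molecule's vibrations keep at absolute zero; a barrier takes in its change from starting point to saddle point. This step's barrier goes from 64.1 kcal/mol in electronic energy to 65.0 kcal/mol with zero-point energy: by +0.9 kcal/mol. Among 102 steps of this class the correction runs from +0.1 kcal/mol to +1.9 kcal/mol in four cases of five, with +1.2 kcal/mol as its median; the step told here lies inside that range. To estimate a further step of this class, add 1.2 kcal/mol to its electronic barrier and expect to be within 1.1 kcal/mol, as for at least four in five counted steps. Applied here the rule yields 65.3 kcal/mol, the calculation 65.0 kcal/mol; that leaves 0.3 kcal/mol, which is inside the margin.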